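`C[N:4]([SiH3:8])[C:9](c1cccc(Cl)c1)=[O:7]`

A: Si8-O7 has to form and Si8-N4 has to break in `C[N:4]([SiH3:8])[C:9](c1cccc(Cl)c1)=[O:7]>>C/[N:4]=[C:9](\c1cccc(Cl)c1)[O:7][SiH3:8]`.

B: The step drawn here, read from left to right, is a 1,3-shift of a silyl group from nitrogen to oxygen.

A: The silyl group is bonded to N4 on the left and to O7 on the right. N4-C9 rises to a double bond and C9-O7 drops to a single bond in the same step.

B: How high is the saddle point between those two structures? And if one saddle point can be quoted as several numbers, which of them is "the barrier"?

A: We need a convention for the count before any number. Energies are given in electronic energy at ωB97M-V/def2-TZVP//B3LYP-D3(BJ)/def2-SVP in the gas phase, unless something else is named, and a barrier is counted from the reactant at its lowest located minimum. Under that convention the calculation places the step at a barrier of 10.2 kcal/mol in electronic energy above the reactant at its lowest located minimum at ωB97M-V/def2-TZVP//B3LYP-D3(BJ)/def2-SVP in the gas phase.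

B: That is the bare electronic energy. What do we get once zero-point energy comes in?

A: The step then shows a barrier of 9.8 kcal/mol in electronic energy with zero-point energy above the reactant at its lowest located minimum at ωB97M-V/def2-TZVP//B3LYP-D3(BJ)/def2-SVP in the gas phase.

B: And the next kind of energy, enthalpy?

A: Here the computed saddle point stands at a barrier of 9.4 kcal/mol in enthalpy above the reactant at its lowest located minimum at ωB97M-V/def2-TZVP//B3LYP-D3(BJ)/def2-SVP in the gas phase.

B: Now free energy, taken in the plain harmonic way.

A: That treatment brings a barrier of 10.2 kcal/mol in free energy (harmonic, 1 atm) above the reactant at its lowest located minimum at ωB97M-V/def2-TZVP//B3LYP-D3(BJ)/def2-SVP in the gas phase.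

B: What does the treatment of low modes after Grimme change in the recipe?

A: It gives each vibration an entropy between that of a harmonic oscillator and that of a free rotor, the softer vibration lying nearer the rotor, while zero-point energy and enthalpy stay harmonic. For this step it brings a barrier of 10.1 kcal/mol in free energy (low modes after Grimme, 1 atm) above the reactant at its lowest located minimum at ωB97M-V/def2-TZVP//B3LYP-D3(BJ)/def2-SVP in the gas phase.

B: Now the standard state. What do the same two treatments give at the other one?

A: The harmonic treatment brings a barrier of 10.2 kcal/mol in free energy (harmonic, 1 M) above the reactant at its lowest located minimum at ωB97M-V/def2-TZVP//B3LYP-D3(BJ)/def2-SVP in the gas phase. The treatment of low modes brings a barrier of 10.1 kcal/mol in free energy (low modes after Grimme, 1 M) above the reactant at its lowest located minimum at ωB97M-V/def2-TZVP//B3LYP-D3(BJ)/def2-SVP in the gas phase.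

B: From where else can the count start? The drawing holds a single molecule.

A: The path has an end of its own, and counting from there brings a barrier of 10.3 kcal/mol in electronic energy above the minimum at the reactant end of the path at ωB97M-V/def2-TZVP//B3LYP-D3(BJ)/def2-SVP in the gas phase.

B: Where does the step lead, then, once it is over the saddle point?

A: The step has a reaction energy in electronic energy between the minima at the two ends of the path at ωB97M-V/def2-TZVP//B3LYP-D3(BJ)/def2-SVP in the gas phase that comes to 3.1 kcal/mol.

B: It also has a reaction energy in electronic energy between the minima at the two ends of the path at B3LYP-D3(BJ)/def2-SVP in the gas phase that comes to 4.7 kcal/mol.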